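Which bonds change in the step `O=[C:8]1[CH:5]=[C:4](Cl)[C@H:2]1c1ccco1>>O=[C:8]=[CH:5]/[C:4](Cl)=[CH:2]\c1ccco1`, and what barrier does it have in each of two calculations on the same geometries? On the reacting atoms of the reactant as drawn, C8 bears a carbonyl oxygen, C5 a hydrogen, C4 a chlorine, and C2 a hydrogen and a furan ring, attached through the furan carbon next to its oxygen. As drawn, from left to right, this step is an electrocyclic ring opening of a cyclobutenone to a vinylketene. The reactant `O=[C:8]1[CH:5]=[C:4](Cl)[C@H:2]1c1ccco1` is a ketone built on a four-membered ring. Its carbon-carbon double bond is C5-C4, and C2 is a stereocentre as drawn. The step breaks C8-C2, which opens the ring. C5-C4 drops to a single bond, C8-C5 rises to a double bond, and C4-C2 rises to a double bond. The product `O=[C:8]=[CH:5]/[C:4](Cl)=[CH:2]\c1ccco1` is an open chain ending in the furan ring. In it, C8 is a ketene carbon, doubly bonded to its oxygen and to C5, and C2 is now an alkene carbon, doubly bonded to C4. Barriers from the minimum at the reactant end of the path, in electronic energy, in the gas phase, on geometries optimised at B3LYP-D3(BJ)/def2-SVP. From B3LYP/def2-SVP to B3LYP-D3(BJ)/def2-SVP this step's barrier goes from 23.1 kcal/mol to 22.4 kcal/mol: by -0.7 kcal/mol. That move has a median of -0.6 kcal/mol in its class (96 steps computed alike) and runs from -1.0 kcal/mol to -0.3 kcal/mol in eight of ten: this step lies inside that span. What carries over to a next step computed alike is the barrier at B3LYP/def2-SVP plus the class's median, with an allowance of 0.4 kcal/mol, as an estimate of the barrier at B3LYP-D3(BJ)/def2-SVP: the sum lay that near in eight of ten or more of the steps counted. Left as it stands, this step's 23.1 kcal/mol at B3LYP/def2-SVP lies 0.7 kcal/mol from its barrier at B3LYP-D3(BJ)/def2-SVP; with the median added the sum reads 22.5 kcal/mol and misses by 0.1 kcal/mol: within the allowance. The 96 steps counted include this step.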